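Question: in `Cl[C:7]#[N+:4][O-:5].CC(=O)OC[CH:2]=[C:8](C)C>>CC(=O)OC[C@@H:2]1[O:5][N:4]=[C:7](Cl)[C:8]1(C)C`, which bonds have to be made and broken, and how does the computed barrier of this step stand in its class?

The step drawn here, read from left to right, is a 1,3-dipolar cycloaddition of a nitrile oxide to an alkene.

C7-C8 and O5-C2 have to be made, and no bond is drawn as breaking. In the same step, C7-N4 drops to a double bond and C8-C2 drops to a single bond. The nitrile oxide `Cl[C:7]#[N+:4][O-:5]` carries a chlorine on C7, which is triply bonded to N4. N4 bears a formal positive charge, and O5, bonded to N4, bears a formal negative charge. The alkene `CC(=O)OC[CH:2]=[C:8](C)C` is an acetate ester. Its C2 bears one hydrogen and a methylene group joined to the ester oxygen, and its C8 bears two methyl groups. The product, `CC(=O)OC[C@@H:2]1[O:5][N:4]=[C:7](Cl)[C:8]1(C)C`, is a five-membered ring with no formal charges, and it is drawn with a defined configuration at C2.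

Every barrier here is an electronic energy at B3LYP-D3(BJ)/def2-SVP; a barrier is counted from the separated molecules; nothing was optimised in a solvent model: the gas-phase geometries are kept, and the energy in such a model is computed on them as they are.

In the gas phase this step's barrier is 5.0 kcal/mol; in a conductor-like polarizable continuum model of acetonitrile it is 6.5 kcal/mol: the change of medium shifts the barrier by +1.5 kcal/mol.

In the class as counted, 1,540 steps, the barrier shifts by a median of +1.6 kcal/mol, in eight of ten steps by +0.8 kcal/mol to +3.0 kcal/mol; this step, itself counted, lies within that span.

When a further step of the class is taken up, the estimate of the barrier in the conductor-like model of acetonitrile is the value in the gas phase plus 1.6 kcal/mol; that estimate has a margin of 1.4 kcal/mol (so far does the span reach from its median); what the margin covers is the shift's spread among the counted steps, not a model's error; more than half of the median shift is margin here (1.4 kcal/mol of 1.6 kcal/mol): the direction carries to a further step, the size much less so.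

This step's barrier by the rule is 5.0 kcal/mol plus 1.6 kcal/mol, which is 6.6 kcal/mol, while the conductor-like model of acetonitrile gives 6.5 kcal/mol, a distance of 0.1 kcal/mol, inside the margin; the barrier in the gas phase, left as it is, lies 1.5 kcal/mol from the value computed in the conductor-like model of acetonitrile.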